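`CC[O:1][C@@:3]1(COC(=O)OC)[N:5]=[N:4]1`

A: The drawn molecule holds a three-membered ring of one carbon and two nitrogens. C3 is the ring carbon. It bears the ethoxy group through O1, and it bears a methylene that carries the methyl carbonate group.

B: And what does the step do to that ring?

A: Here is the reaction: `CC[O:1][C@@:3]1(COC(=O)OC)[N:5]=[N:4]1>>CC[O:1][C:3]COC(=O)OC.[N:5]#[N:4]`

A: As drawn, from left to right, this step is a loss of dinitrogen from a diazirine to a carbene.

B: So C3-N5 and C3-N4 break, and C3 keeps O1 and the methylene?

A: Yes, and N4 and N5 leave as dinitrogen.

B: How high is the saddle point, then? Does its height depend on the kind of energy we quote, and on where the count starts?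

A: Let us fix the setting: the setting, unless another is named: electronic energy, ωB97M-V/def2-TZVP//B3LYP-D3(BJ)/def2-SVP, the gas phase, with a barrier measured from the reactant at its lowest located minimum. For this ring opening, the calculation finds a barrier that comes to 26.9 kcal/mol in electronic energy above the reactant at its lowest located minimum at ωB97M-V/def2-TZVP//B3LYP-D3(BJ)/def2-SVP in the gas phase.

B: Now bring in zero-point energy.

A: That version is a barrier that comes to 24.8 kcal/mol in electronic energy with zero-point energy above the reactant at its lowest located minimum at ωB97M-V/def2-TZVP//B3LYP-D3(BJ)/def2-SVP in the gas phase.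

B: What exactly is the enthalpy of activation?

A: It is the heat taken up at constant pressure in passing from the reactant to the saddle point, with the thermal energy of both included. Here the step has a barrier that comes to 24.9 kcal/mol in enthalpy above the reactant at its lowest located minimum at ωB97M-V/def2-TZVP//B3LYP-D3(BJ)/def2-SVP in the gas phase.

B: And free energy?

A: The loss of dinitrogen then shows a barrier that comes to 24.9 kcal/mol in free energy (harmonic, 1 atm) above the reactant at its lowest located minimum at ωB97M-V/def2-TZVP//B3LYP-D3(BJ)/def2-SVP in the gas phase. With the geometry method alone, the barrier, counted from the reactant at its lowest located minimum, falls by 2.0 kcal/mol when free energy (harmonic, 1 atm) takes the place of electronic energy at B3LYP-D3(BJ)/def2-SVP in the gas phase.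

B: What happens with the low modes?

A: Their treatment gives a barrier that comes to 24.7 kcal/mol in free energy (low modes after Grimme, 1 atm) above the reactant at its lowest located minimum at ωB97M-V/def2-TZVP//B3LYP-D3(BJ)/def2-SVP in the gas phase.

B: Then the standard state.

A: The harmonic treatment gives a barrier that comes to 24.9 kcal/mol in free energy (harmonic, 1 M) above the reactant at its lowest located minimum at ωB97M-V/def2-TZVP//B3LYP-D3(BJ)/def2-SVP in the gas phase. The treatment of the low modes gives a barrier that comes to 24.7 kcal/mol in free energy (low modes after Grimme, 1 M) above the reactant at its lowest located minimum at ωB97M-V/def2-TZVP//B3LYP-D3(BJ)/def2-SVP in the gas phase.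

B: Is there another place to start the count?

A: The minimum at the reactant end of the path is a starting point of its own. From there the step has a barrier that comes to 26.2 kcal/mol in electronic energy above the minimum at the reactant end of the path at ωB97M-V/def2-TZVP//B3LYP-D3(BJ)/def2-SVP in the gas phase.

B: And where does the step lead?

A: The path shows a -3.9 kcal/mol reaction energy in electronic energy between the minima at the two ends of the path at ωB97M-V/def2-TZVP//B3LYP-D3(BJ)/def2-SVP in the gas phase. It also shows a -0.1 kcal/mol reaction energy in electronic energy between the minima at the two ends of the path at B3LYP-D3(BJ)/def2-SVP in the gas phase.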